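Which bonds change in the step `C[C:2](O)=[O:7].C/[CH:3]=[CH:4]/N>>C[C:2]1(O)[O:7][CH:3](C)[CH:4]1N`, and what barrier does it have?

The bonds change in a ring of four atoms at the saddle point: C2, O7, C3 and C4. In this step a carbon-carbon bond forms, a carbon-oxygen bond forms, a carbon-carbon double bond becomes a single bond and a carbon-oxygen double bond becomes a single bond; the steps of its class, steps that start from two molecules, taken from a public data set and computed anew, all share this pattern of bonds between the same elements. Membership goes by the changing bonds and by which of them share an atom, not by what else the molecules bear; the largest member has 10 non-hydrogen atoms.

One molecule is acetic acid, `C[C:2](O)=[O:7]`. Its carboxyl carbon C2 bears a methyl group and a hydroxyl group and is double-bonded to the carbonyl oxygen O7. The other molecule is the enamine `C/[CH:3]=[CH:4]/N`, with the methyl group and the amino group drawn trans across the double bond C3-C4. C3 bears that methyl group and one hydrogen; C4 bears the amino group and one hydrogen. Both molecules are open-chain and uncharged as drawn. Two bonds form: C2-C4 joins the carboxyl carbon to the carbon with the amino group, and O7-C3 joins the carbonyl oxygen to the carbon with the methyl group. In the same step C3-C4 drops to a single bond, and C2-O7 drops to a single bond. The product `C[C:2]1(O)[O:7][CH:3](C)[CH:4]1N` is an oxetane, and its ring is what is new. C2 now bears its methyl and hydroxyl groups beside the ring oxygen O7 and the ring carbon C4, with O7 now an ether oxygen between C2 and C3.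

B3LYP-D3(BJ)/def2-SVP for energies, geometries and harmonic frequencies alike, ideal gases at 298.15 K and 1 atm each; in this class two molecules meet at the saddle point, and barriers count from the separated molecules. Zero-point energy, thermal enthalpy and entropy all change on the way up; the first two changes, and minus the temperature times the third, make the electronic barrier a free energy of activation. In free energy the barrier of this step reads 77.1 kcal/mol, in electronic energy 63.4 kcal/mol: they differ by the correction, +13.7 kcal/mol. By itself the entropy term is +14.0 kcal/mol: two molecules that moved freely are one unit at the saddle point, and that motion is now vibration. Four in five of 181 counted steps of the class show a correction from +12.1 kcal/mol to +15.3 kcal/mol, median +13.7 kcal/mol; this step's correction lies inside that range. On a further step of the class add 13.7 kcal/mol to the electronic barrier and keep a margin of 1.6 kcal/mol: that held in at least four of five counted steps. 63.4 kcal/mol plus 13.7 kcal/mol makes 77.1 kcal/mol; computed: 77.1 kcal/mol; the gap, 0.0 kcal/mol, lies inside the margin.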